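Let us start with what stands on the board. The nitrone `C=CC[N+:1](=[CH2:3])[O-:9]` has an unsubstituted methylene carbon, C3, doubly bonded to N1, which carries the allyl arm and the oxide oxygen O9. The alkene `C/[CH:2]=[CH:5]/C(F)(F)F` has a methyl group on C2 and a trifluoromethyl group on C5, trans to one another. In the product `C=CC[N:1]1[CH2:3][C@@H:5](C(F)(F)F)[C@H:2](C)[O:9]1` these atoms sit in a five-membered ring. Two bonds form, C3-C5 and O9-C2. C3-N1 drops to a single bond, and C5-C2 drops to a single bond as well.

What would one say with only these drawings in hand? The forecaster reasoned that the trifluoromethyl group pulls electron density from C5 and should ease the addition compared with a plain alkyl alkene. It reasoned also that the methylene end of the nitrone should make for an open and reactive dipole. Against that, the forecaster thought that the two substituents on the alkene, with the methyl group on the carbon that meets the oxygen, would push the barrier up somewhat. For the reaction energy, the forecaster argued that trading two pi bonds for two sigma bonds should release a good deal of energy, and it expected the neighbouring methyl and trifluoromethyl groups to take some of that back.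

Now we need an energy, and a convention for it: unless something else is named, an energy here is an electronic energy at ωB97M-V/def2-TZVP on geometries from B3LYP-D3(BJ)/def2-SVP in the gas phase, and a barrier is counted from the separated molecules. For the endo saddle point, with its ring of five reacting atoms, we write down a barrier in electronic energy above the separated molecules at ωB97M-V/def2-TZVP//B3LYP-D3(BJ)/def2-SVP in the gas phase that comes to 11.9 kcal/mol. Endo and exo go by the alkene's methyl group here, and not by its trifluoromethyl group. The blind forecast of 16.0 kcal/mol for the barrier in electronic energy above the separated molecules at ωB97M-V/def2-TZVP//B3LYP-D3(BJ)/def2-SVP in the gas phase was 4.1 kcal/mol too high. On the far side of the step the calculation finds a -36.1 kcal/mol reaction energy in electronic energy between the separate, relaxed molecules of the two sides at ωB97M-V/def2-TZVP//B3LYP-D3(BJ)/def2-SVP in the gas phase. As to that number, the blind forecast of -30.0 kcal/mol for the reaction energy in electronic energy between the separate, relaxed molecules of the two sides at ωB97M-V/def2-TZVP//B3LYP-D3(BJ)/def2-SVP in the gas phase was 6.1 kcal/mol too high.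

The same saddle point can carry other numbers, so we walk through the kinds of energy. With the vibrational ground level counted in, we get a barrier in electronic energy with zero-point energy above the separated molecules at ωB97M-V/def2-TZVP//B3LYP-D3(BJ)/def2-SVP in the gas phase that comes to 13.5 kcal/mol. Next on the board is a barrier in enthalpy above the separated molecules at ωB97M-V/def2-TZVP//B3LYP-D3(BJ)/def2-SVP in the gas phase that comes to 12.8 kcal/mol. The free energy of activation is the difference in free energy between the saddle point and the starting molecules, and it is the quantity that enters a rate constant. Here it appears as a barrier in free energy (harmonic, 1 atm) above the separated molecules at ωB97M-V/def2-TZVP//B3LYP-D3(BJ)/def2-SVP in the gas phase that comes to 27.1 kcal/mol. Treating the low modes differently, going from electronic energy to free energy (low modes after Grimme, 1 atm) at B3LYP-D3(BJ)/def2-SVP in the gas phase raises the barrier, counted from the separated molecules, by 15.8 kcal/mol. With that treatment and the other standard state, we arrive at a barrier in free energy (low modes after Grimme, 1 M) above the separated molecules at ωB97M-V/def2-TZVP//B3LYP-D3(BJ)/def2-SVP in the gas phase that comes to 25.8 kcal/mol.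

Last, we keep the structures and change the level: on the geometries optimised at B3LYP-D3(BJ)/def2-SVP, the saddle point's and those of the minima on both sides, the barrier in electronic energy above the separated molecules in the gas phase comes to 6.0 kcal/mol at B3LYP-D3(BJ)/def2-SVP, 14.7 kcal/mol at B3LYP/6-31G(d), 4.9 kcal/mol at PBE0-D3(BJ)/def2-SVP, 14.0 kcal/mol at ωB97X-D/def2-TZVP and 11.9 kcal/mol at ωB97M-V/def2-TZVP.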